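What has to break, and what has to form, when this ring gives up carbon monoxide: `C[Si](C)(C)[C:7]1=[C:2](C)[C:1](=O)[C:3](=[O:4])[O:8]1>>C[Si](C)(C)[C:7]([C:2](C)=[C:1]=O)=[O:8].[C-:3]#[O+:4]`?

The step drawn here, read from left to right, is a loss of carbon monoxide from a furan-2,3-dione to an alpha-oxoketene.

Start with the bonds. Two bonds break, O8-C3 and C3-C1, and no bond joins two atoms that were apart in the reactant. Both broken bonds belong to C3.

The reactant is a five-membered ring of one oxygen and four carbons. In it O8 is joined to C7 and C3, C7 is double-bonded to C2, C2 is joined to C1, and C1 is joined to C3. C3 carries O4 as a carbonyl oxygen, and C1 carries a ketone oxygen of its own. C7 bears the trimethylsilyl group, and C2 bears a methyl group.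

One product is an open chain. In it O8 is a carbonyl oxygen on C7, with the silicon attached directly to that carbonyl carbon. O8-C7 rises to a double bond. C2-C7 drops to a single bond. C1-C2 rises to a double bond, and C2 and C1 make up the ketene, with C1 as its central carbon.

The other product is carbon monoxide, made of C3 and O4. C3-O4, a double bond in the ring, is drawn there as a triple bond, with a formal negative charge on C3 and a formal positive charge on O4.

Electronic energies in the gas phase are used throughout; both levels are run on one set of geometries, from B3LYP-D3(BJ)/def2-SVP; a reaction energy is the difference between the separate, relaxed molecules of the two sides. From B3LYP-D3(BJ)/def2-SVP to ωB97M-V/def2-TZVP this step's reaction energy goes from 25.9 kcal/mol to 19.7 kcal/mol; the shift is -6.2 kcal/mol. Over 350 counted steps of this class, the same change of level shifts the reaction energy by -8.0 kcal/mol in the median, by -8.7 kcal/mol to -6.3 kcal/mol in eight of ten; this step, one of those counted, lies over that span. With a further step of this class in hand, the class's rule gives that step's reaction energy at ωB97M-V/def2-TZVP as the one at B3LYP-D3(BJ)/def2-SVP less 8.0 kcal/mol, give or take 1.7 kcal/mol, that span's farthest reach from its median; it is the shift's spread that the margin measures: how near either level comes to the true value is another matter. Applied to this step, the rule turns 25.9 kcal/mol into 17.9 kcal/mol (less 8.0 kcal/mol), against 19.7 kcal/mol at ωB97M-V/def2-TZVP; the difference, 1.8 kcal/mol, is outside the margin.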